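Which bonds have to be made and broken in `CC(=O)[N-:5][N+:9](C)=[CH2:2].Cl[C:6]#[CH:7]>>CC(=O)[N:5]1[N:9](C)[CH2:2][CH:7]=[C:6]1Cl`, and what does the calculation give for the step?

As drawn, from left to right, this step is a 1,3-dipolar cycloaddition of an azomethine imine to an alkyne.

The bonds to be made are C2-C7 and N5-C6, and both are new on the product side. No bond is drawn as broken: C2-N9 drops to a single bond, and C7-C6, drawn triple in the alkyne, is drawn double in the product. The reacting atoms of the azomethine imine `[CH2:2]=[N+:9](C)[N-:5]C(C)=O` form a chain of three, C2, N9 and N5, with a formal positive charge on N9 and a formal negative charge on N5. The methylene end C2 carries two hydrogens. An acetyl group stands on N5, and a methyl group on N9. The alkyne `[CH:7]#[C:6]Cl` is chloroacetylene: C6 bears the chlorine and C7 the hydrogen. Of the two alkyne carbons, the one bearing chlorine takes the nitrogen that bears the acetyl group, and the one bearing hydrogen takes the methylene end. The product `CC(=O)N1C(Cl)=CCN1C` is one molecule with a five-membered ring of two nitrogens and three carbons, and it carries no formal charge.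

For both reaction energies the reactant side's energy is taken off the product side's: a difference between the separate, relaxed molecules of the two sides; the level is B3LYP-D3(BJ)/def2-SVP in the gas phase, for geometries and harmonic frequencies too; the class is one in which two molecules become one. The correction of this step is +4.0 kcal/mol: its reaction energy is -64.1 kcal/mol in electronic energy and -60.1 kcal/mol with zero-point energy. Every vibration keeps some energy even at absolute zero, its zero-point energy; one molecule made from two has more vibrations than the two had together. Taking every class together, over 22,029 computed steps in which two molecules become one, none larger than 28 non-hydrogen atoms, the median of the corrections is +4.5 kcal/mol and four in five fall between +3.4 kcal/mol and +5.6 kcal/mol; for a similar step of a class not counted here: add 4.5 kcal/mol to its electronic reaction energy; margin 1.1 kcal/mol. That margin comes from the classes counted, most of them cycloadditions, and holds less often outside them. Within the class, over 137 counted steps, the correction has its median at +4.4 kcal/mol; +4.0 kcal/mol to +4.7 kcal/mol holds four of five; this step's own correction lies at the lower end of that range. To estimate the reaction energy with zero-point energy of a further step of this class, add 4.4 kcal/mol to its electronic reaction energy and allow 0.4 kcal/mol (how far that range reaches from its median); a margin here is on the correction alone, not on the reaction energy's own accuracy. The coarser rule, worked on this step, gives -59.6 kcal/mol where the calculation has -60.1 kcal/mol: 0.5 kcal/mol apart, inside the coarser rule's margin of 1.1 kcal/mol. With the class known, -64.1 kcal/mol plus 4.4 kcal/mol comes to -59.7 kcal/mol, which leaves 0.4 kcal/mol to the computed -60.1 kcal/mol, inside the class's margin of 0.4 kcal/mol; of the two the class's rule lands nearer.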